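An acetyl group sits on a carbon of a three-membered ring: `O=[C:3]([CH3:4])[C@H:7]1CN1>>[CH4:4].O=[C:3]=[C:7]1CN1`. A class here gathers steps in which the same bonds change; in this step a carbon-hydrogen bond forms, a carbon-carbon bond breaks, a carbon-hydrogen bond breaks and a carbon-carbon single bond becomes a double bond; its fellow members are steps that start from one molecule, from two public data sets, recomputed here. For the class it counts which bonds change and which of them share an atom, nothing else in the molecule; no member has more than 10 non-hydrogen atoms.

What stands around the reacting atoms in the reactant? C3 is the carbonyl carbon of the acetyl group, and it bears the oxygen, the methyl carbon C4 and the ring carbon C7. C7 is a stereocentre with four different neighbours: C3, the hydrogen H7, a ring methylene carbon and the ring nitrogen. That nitrogen carries one hydrogen of its own and closes the ring of three atoms with C7 and the methylene carbon.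

Which bonds change, and between which atoms? C7-H7 breaks and C4-C3 breaks, and in the same step C4-H7 forms. C3-C7 rises to a double bond. At the saddle point the reacting atoms C3, C4, H7 and C7 form a ring of four atoms.

What is new in the products? C4 now bears the former H7 as its fourth hydrogen, and this molecule is methane, `C`. The other product, `O=[C:3]=[C:7]1CN1`, is a ketene: C3 carries two double bonds, one to its oxygen and one to C7, and C7 has the methylene carbon and the nitrogen as its other two neighbours.

In this class one molecule passes through the saddle point; its barriers here are measured from the minimum at the reactant end of the path, at B3LYP-D3(BJ)/def2-SVP, on that level's own geometries and harmonic frequencies, the gas ideal at 1 atm, 298.15 K. Three terms lead from the electronic barrier to the free energy of activation: zero-point energy, thermal enthalpy, and minus the temperature times the entropy, each as a change. In electronic energy the barrier is 99.4 kcal/mol, in free energy 93.3 kcal/mol: this step's correction comes to -6.1 kcal/mol. The entropy term alone comes to -0.6 kcal/mol: a single molecule keeps its translation and nearly all its rotation on the way to the saddle point. 270 of this class's steps give a median correction of -3.1 kcal/mol; their middle four fifths span -6.1 kcal/mol to -2.0 kcal/mol; the step told here lies at the lower end of that range. The rule to carry over: electronic barrier less 3.1 kcal/mol gives the barrier in free energy, within 3.0 kcal/mol for at least four in five counted steps. Here: 96.3 kcal/mol with the median correction, 93.3 kcal/mol by the calculation: 3.0 kcal/mol apart, inside the margin.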